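The two structures differ in one group. Where `CC(C)(C)O[C@:8]1(C)[CH:2]=[CH:5][CH2:1]1` carries a tert-butoxy group, `C[C@:8]1(C2OCCO2)[CH:2]=[CH:5][CH2:1]1` carries a dioxolanyl group; both also carry a methyl group on that carbon. The tert-butoxy group is attached through its oxygen, the dioxolanyl group through a ring carbon that stands between the ring oxygens. Both reactants are four-membered carbon rings holding one double bond. The varied group stands on C8, and C8 is itself a reacting atom, one end of the bond that breaks. As the ring opens, C8-C1 breaks, C8-C2 rises to a double bond, C5-C1 rises to a double bond, and C2-C5 drops to a single bond. Each member ends as an open-chain diene, with the varied group still on C8.

Three questions are open. What does exchanging a group on an atom that loses a bond do to the barrier? At the transition state, how far has the breaking bond come in each member? And where does each step end?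

A word on the energies: unless something else is named, an energy here is an electronic energy at ωB97M-V/def2-TZVP on geometries from B3LYP-D3(BJ)/def2-SVP in the gas phase, and a barrier is counted from the reactant at its lowest located minimum. In the calculation, going from the tert-butoxy member to the 1,3-dioxolan-2-yl member raises the barrier in electronic energy above the reactant at its lowest located minimum at ωB97M-V/def2-TZVP//B3LYP-D3(BJ)/def2-SVP in the gas phase by 14.6 kcal/mol, from 28.7 kcal/mol to 43.3 kcal/mol.

Now each member's saddle point. The varied group stands on one end of the breaking bond. The next bond to ask about is C8-C1. Bond orders give the measure of its progress: bond orders are Wiberg bond orders in the IAO basis, at B3LYP-D3(BJ)/def2-SVP. How far has this bond gone in each optimised structure? The share of its change in bond order that C8-C1 has made at the transition state of the tert-butoxy member, 50%, and that at the transition state of the 1,3-dioxolan-2-yl member, 47%, are about the same. As for the place of the saddle point on the path, the transition state is central in both members.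

Both reactions run from a ring to an open chain, and the end of each step is the next thing to read. The reaction energy in electronic energy between the separate, relaxed molecules of the two sides at ωB97M-V/def2-TZVP//B3LYP-D3(BJ)/def2-SVP in the gas phase for the tert-butoxy member, -12.8 kcal/mol, is lower than that for the 1,3-dioxolan-2-yl member, -7.4 kcal/mol.

How far does the effect on the barrier hang on the level of theory? The barrier in electronic energy above the reactant at its lowest located minimum at B3LYP-D3(BJ)/def2-SVP in the gas phase for the tert-butoxy member, 24.6 kcal/mol, is lower than that for the 1,3-dioxolan-2-yl member, 39.6 kcal/mol.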